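`C[C@@H:11]1[N:5]=[CH:10][O:9][CH2:12]1>>C[C:11](=[N:5][CH:10]=[O:9])[CH3:12]` is the first reaction, and `C=[C:13](N)[O:14][N:7]=[CH2:4]>>C=[C:13](N)[N+:7]([O-:14])=[CH2:4]` is the second. Which barrier stands higher, that of the ring opening that carries a hydrogen from one ring carbon to its neighbour, or that of the shift that carries a carbon from oxygen to nitrogen, and does the gap between them stay the same from electronic energy to free energy?

Take nothing on trust here, the drawings included: count the atoms one at a time. The first reaction starts from a five-membered ring. Walk round it: C11, N5, C10, O9, C12, and back to C11. That makes three carbons, one nitrogen and one oxygen. N5 and C10 share the only double bond in the molecule. C10 carries one hydrogen and is bonded to O9, and O9 is bonded to the methylene carbon C12. C11 carries a methyl group and the hydrogen H11 and joins the ring through N5 and C12. It is also the one stereocentre of the drawing.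

Now check the right side of the arrow. The ring is gone. C12-O9 breaks, and the chain opens. C11-H11 breaks as well, and C12-H11 forms: H11 leaves C11 and lands on C12, its neighbour. C12, a methylene carbon in the ring on the left, is a methyl group on the right. On the right C11 bears two methyl groups and a double bond, and the stereocentre is gone. Three further bonds change along the chain. C11-N5 rises to a double bond. C10-N5 drops to a single bond. O9-C10 rises to a double bond. Does the count balance? One ring and one double bond stand on the left, two double bonds and no ring on the right, and the hydrogens are all still there. The product is an open chain: the two methyl groups on C11, the double bond to N5, then C10 with its hydrogen, double-bonded to O9. C10 and O9 make up a formyl group on the nitrogen of an imine. At the transition state the reacting atoms H11, C11, N5, C10, O9 and C12 form a ring of six atoms.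

The second reaction starts from an open chain, with no ring in the drawing. C13 is the branch point: it carries a methylene group through a double bond, an amino group, and O14. O14 is bonded to N7, and N7 is double-bonded to C4, a methylene end. That gives two double bonds, one between carbons and one between N7 and C4. What changes across the arrow? C13-O14 breaks and C13-N7 forms: C13 leaves oxygen for nitrogen. N7 and O14 stay bonded to each other on both sides. O14, a link between two atoms on the left, is a terminal atom on the right, and it carries a negative formal charge; N7 carries a positive one. Neither charge stands in the starting structure. N7 now has three neighbours, C13, C4 and O14, and the double bond to C4 is drawn on both sides of the arrow. The methylene group on C13 and the amino group stay where they are. The product is a nitrone. Every hydrogen stays on its atom as well: two on the amino nitrogen and two on each methylene carbon, six bonds to hydrogen in all.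

Put the two side by side. Both starting structures hold an oxygen with two neighbours and a double bond between carbon and nitrogen. In both, that oxygen loses a bond to carbon and ends with one neighbour. Each drawing holds six heavy atoms. The differences are plain too. The first reaction opens a ring, and the second has none to open. The first holds four carbons and one nitrogen, the second three carbons and two nitrogens. The first product is neutral at every atom, and the second bears two opposite formal charges. Read the end atoms of the bonds that form and break in each drawing: one or more of the bonds that form or break in the first reaction end at a hydrogen atom, in the second reaction none does; both start from one molecule and end as one; the two are paired because their electronic barriers lie within 5.0 kcal/mol, their heavy atoms within three, they share no molecule and are not of one class.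

All barriers here stand at ωB97M-V/def2-TZVP on geometries from B3LYP-D3(BJ)/def2-SVP in the gas phase; each barrier is counted from the minimum at the reactant end of the path. Temperature 298.15 K; zero-point and thermal terms from a frequency calculation at B3LYP-D3(BJ)/def2-SVP. The ring carries seven bonds to hydrogen on the left of its arrow: three on the methyl group, two on C12, one on C10 and H11 on C11. For the first reaction, in kcal/mol: 66.4 in electronic energy, 61.7 with zero-point energy, 61.9 as an enthalpy, 61.7 as a free energy (harmonic, 1 atm), 61.5 as a free energy (low modes after Grimme, 1 M). The second reaction's barrier in kcal/mol: electronic energy 62.4; with zero-point energy 60.2; enthalpy 60.3; free energy (harmonic, 1 atm) 60.3; free energy (low modes after Grimme, 1 M) 60.2. Each arrow has one structure on its left and one on its right, and the same atoms stand on both sides of each arrow. From 1 atm to 1 M neither free-energy barrier moves: in each reaction one species becomes one saddle point. What is left of the last step once the standard state is set aside, about -0.3 in the first reaction and about -0.1 kcal/mol in the second, is the low modes' treatment after Grimme.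

The first reaction's barrier is the higher in both: by 4.0 kcal/mol in electronic energy and by 1.3 kcal/mol in free energy (low modes after Grimme, 1 M), a gap narrower by 2.7 kcal/mol. Step by step, the first reaction's barrier less the second's changes by -2.5 with zero-point energy, by +0.1 on the way to enthalpy, by -0.2 on the way to free energy and by -0.1 kcal/mol in the last step: together -2.7 kcal/mol, from +4.0 kcal/mol in electronic energy to +1.3 kcal/mol in free energy (low modes after Grimme, 1 M); a plus raises the first reaction's barrier against the second's. Of the four steps zero-point energy moves the gap most; among pairs of this kind (a hydrogen at the changing bonds in one reaction alone; both from one molecule to one) drawn as this one is, computed alike, in which one step leads at all, it is that step in 74 of every 100. Zero-point energy shifts the first reaction's barrier by -4.7 and the second reaction's by -2.2 kcal/mol; 2.5 kcal/mol lies between the two steps, and the lower one is the first reaction's.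

C11-H11 joins H11 to the ring carbon that carries the methyl group, the carbon bonded to N5 and C12, and it is a bond that breaks. In the calculation, above 2,500 cm-1 the first reaction has seven modes in the reactant and six at the saddle point, the second six and six; in both the first count equals the number of bonds to hydrogen atoms; in the first reaction one bond to hydrogen breaks, C11-H11, and one such mode is missing at the saddle point; in the second reaction none breaks and none is missing. The drawn bonds to hydrogen have their stretches on one side, and everything else in the two molecules stands on the other: of the two zero-point steps the modes above 2,500 cm-1 give -4.2 in the first reaction and -0.1 kcal/mol in the second, 4.1 kcal/mol apart, the lower in the first reaction; all other modes together give -0.5 in the first and -2.1 kcal/mol in the second. One hydrogen travels between two ring carbons in the first drawing of our pair, and one carbon travels from oxygen to nitrogen in the second: in this pair, as in 79 of 100 of its kind, the lower zero-point step is that of the reaction with a hydrogen among the atoms whose bonds form or break; here every pair of the kind is counted, whichever step leads, and only the two zero-point steps are compared. In the first reaction one stretch of a bond to hydrogen, a mode above 2,500 cm-1, is there in the reactant and not at the saddle point: that of the bond that breaks; its zero-point energy comes off the barrier; of the 4.1 kcal/mol that the modes above 2,500 cm-1 put between the two zero-point steps, all other modes together take back 1.6 kcal/mol.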